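A: Take the ring as drawn: `C[C@@H:1]1[CH:4]=[C:3](c2ccccc2Cl)[CH2:7][C:9](=O)[O:6]1`. It has six ring atoms, five carbons and one oxygen. C1 is a stereocentre; it carries a methyl group and a hydrogen and is bonded to the ring oxygen O6. C9 is the carbonyl carbon of the ester group, bonded to O6 and to the methylene carbon C7. C3 carries the chlorophenyl group and is joined to C7 by a single bond and to C4 by a double bond.

B: What has to change?

A: C7-C9 breaks and C1-O6 breaks, and the ring falls apart into two molecules. C3-C4 drops to a single bond. C3-C7, C1-C4 and O6-C9 each rise to a double bond. The small fragment is `O=C=O`.

B: Then where is the fork?

A: In the geometry of one double bond. The same list of bonds leads to two dienes: the E-alkene path ends in `[CH2:7]=[C:3](/[CH:4]=[CH:1]/C)c1ccccc1Cl` and the Z-alkene path ends in `[CH2:7]=[C:3](/[CH:4]=[CH:1]\C)c1ccccc1Cl`. The two differ at the double bond between C1 and C4, the one that carries the methyl group.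

B: What would one expect from the structures alone?

A: The forecaster thought that the place of the methyl group on C1 would be the one thing telling the paths apart. The forecaster pictured that methyl group outside the forming diene on the way to the E-alkene and inside it on the way to the Z-alkene. An inside methyl should press across the diene toward the hydrogens on C7, and it should also rub against the region of the carbonyl oxygen. An outside methyl should stay unhindered. The forecaster judged that the chlorophenyl group would do little to separate the paths. The forecaster expected that the E-alkene path would have the lower barrier by the amount one inside methyl should add.

B: What follows is electronic energy at ωB97M-V/def2-TZVP on geometries from B3LYP-D3(BJ)/def2-SVP in the gas phase wherever nothing else is named, with each barrier counted from the reactant at its lowest located minimum. Now the two barriers. The blind forecast that the E-alkene path would have the lower barrier holds: the barrier in electronic energy above the reactant at its lowest located minimum at ωB97M-V/def2-TZVP//B3LYP-D3(BJ)/def2-SVP in the gas phase on the E-alkene path, 38.9 kcal/mol, is lower than that on the Z-alkene path, 47.4 kcal/mol. The blind forecast of 4.0 kcal/mol for the gap by which the E-alkene path would lie below the other, both barriers taken in electronic energy above the reactant at its lowest located minimum at ωB97M-V/def2-TZVP//B3LYP-D3(BJ)/def2-SVP in the gas phase, came out 4.5 kcal/mol too small.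

A: Where does that leave the two paths?

B: The E-alkene path is favoured over the Z-alkene path, of the paths computed. In numbers, the barrier in electronic energy above the reactant at its lowest located minimum at ωB97M-V/def2-TZVP//B3LYP-D3(BJ)/def2-SVP in the gas phase of the E-alkene path lies 8.5 kcal/mol below that of the Z-alkene path.

A: How far have the two breaking bonds come at each saddle point?

B: For that we need bond orders: the bond orders are of Wiberg's kind, in the IAO basis, at B3LYP-D3(BJ)/def2-SVP. The transition state is central in both paths. At the E-alkene transition state, C1-O6 is further along than C7-C9. At the Z-alkene transition state, C7-C9 is less advanced than C1-O6.

A: Do those shares set the two paths apart?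

B: The two paths are about the same in the mean share of their change in bond order that the two breaking bonds have made, the share of its change in bond order that C7-C9 has made, the share of its change in bond order that C1-O6 has made and the synchronicity, all at the transition state.

A: How do the two barriers read on the energies from the geometry search?

B: The barrier in electronic energy above the reactant at its lowest located minimum at B3LYP-D3(BJ)/def2-SVP in the gas phase on the Z-alkene path, 40.3 kcal/mol, is higher than that on the E-alkene path, 32.5 kcal/mol.

A: And the separated products?

B: The reaction energy in electronic energy between the separate, relaxed molecules of the two sides at ωB97M-V/def2-TZVP//B3LYP-D3(BJ)/def2-SVP in the gas phase on the E-alkene path, 3.1 kcal/mol, is lower than that on the Z-alkene path, 5.8 kcal/mol.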